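`C=C[C:3]#[N+:10][O-:7].COC(=O)C1=CC(=O)[CH:1]=[CH:4]C1=O`
`C=C[C:3]#[N+:10][O-:7].COC(=O)[C:9]1=[CH:6]C(=O)C=CC1=O`

Which of the four ways open to the nitrile oxide `C=C[C:3]#[N+:10][O-:7]` and the quinone `COC(=O)C1=CC(=O)C=CC1=O` has the lowest barrier?

The nitrile oxide brings two reacting ends, C3 and O7, and the six-membered ring offers two double bonds, each able to take those ends in two orientations. That makes four paths. Every path forms one new carbon-carbon bond and one new carbon-oxygen bond, closes a new five-membered ring, and C3-N10 drops to a double bond.

Path 4 and path 3 use the unsubstituted double bond, C4-C1 in `COC(=O)C1=CC(=O)[CH:1]=[CH:4]C1=O`. On path 4, C3-C4 and O7-C1 form, C4-C1 drops to a single bond, and the product is `C=C[C:3]1=[N:10][O:7][C@H:1]2C(=O)C=C(C(=O)OC)C(=O)[C@@H:4]12`. Path 3 has the ends swapped: C3-C1 and O7-C4 form, C1-C4 drops to a single bond, and the product is `C=C[C:3]1=[N:10][O:7][C@H:4]2C(=O)C(C(=O)OC)=CC(=O)[C@@H:1]12`. Path 2 and path 1 use the double bond that bears the ester group, C6-C9 in `COC(=O)[C:9]1=[CH:6]C(=O)C=CC1=O`, with the ester on C9. On path 2, C3-C6 and O7-C9 form, C6-C9 drops to a single bond, and the product is `C=C[C:3]1=[N:10][O:7][C@:9]2(C(=O)OC)C(=O)C=CC(=O)[C@H:6]12`. On path 1, C3-C9 and O7-C6 form, C9-C6 drops to a single bond, and the product is `C=C[C:3]1=[N:10][O:7][C@@H:6]2C(=O)C=CC(=O)[C@:9]12C(=O)OC`, with C3 on the carbon that bears the ester.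

Two things are open: how far have the new bonds come at each transition state, and how high is each barrier? By bond order is meant the Wiberg bond order in the IAO basis, by charge the IAO charge, at B3LYP-D3(BJ)/def2-SVP. All four transition states hold a ring of five reacting atoms, and in those of path 2 and path 1 a carbonyl group conjugated with the reacting double bond is s-cis to that bond.

On the unsubstituted double bond, the optimised structure has C3-C4 at 2.14 Å and O7-C1 at 2.26 Å at the transition state of path 4. Its two ring carbons carry a charge of -0.19 e on C4 and a charge of -0.13 e on C1. Swapping the ends gives C3-C1 at 2.15 Å and O7-C4 at 2.25 Å at the transition state of path 3. The ring carbons there carry a charge of -0.20 e on C1 and a charge of -0.13 e on C4. On the double bond with the ester group, the saddle point has C3-C6 at 2.09 Å and O7-C9 at 2.31 Å at the transition state of path 2. Its ring carbons carry a charge of -0.17 e on C6 and a charge of -0.06 e on C9. C3-C6 is further along than O7-C9 at the transition state of path 2. With the ends swapped, the structure has C3-C9 at 2.19 Å and O7-C6 at 2.12 Å at the transition state of path 1. Here the ring carbons carry a charge of -0.13 e on C9 and a charge of -0.09 e on C6. The transition state is early in all four paths.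

How high does each path go? The level is ωB97M-V/def2-TZVP//B3LYP-D3(BJ)/def2-SVP in the gas phase and the energies are given in electronic energy, unless something else is named; a barrier is counted from the separated molecules. On the unsubstituted double bond the calculation finds a barrier of 8.1 kcal/mol in electronic energy above the separated molecules at ωB97M-V/def2-TZVP//B3LYP-D3(BJ)/def2-SVP in the gas phase on path 4. With the ends swapped comes a barrier of 8.3 kcal/mol in electronic energy above the separated molecules at ωB97M-V/def2-TZVP//B3LYP-D3(BJ)/def2-SVP in the gas phase on path 3. The double bond with the ester group brings a barrier of 6.9 kcal/mol in electronic energy above the separated molecules at ωB97M-V/def2-TZVP//B3LYP-D3(BJ)/def2-SVP in the gas phase on path 2. Its other orientation comes to a barrier of 7.2 kcal/mol in electronic energy above the separated molecules at ωB97M-V/def2-TZVP//B3LYP-D3(BJ)/def2-SVP in the gas phase on path 1.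

Which path, then, has the lowest barrier? The barrier in electronic energy above the separated molecules at ωB97M-V/def2-TZVP//B3LYP-D3(BJ)/def2-SVP in the gas phase of path 2 and that of path 1 lie 0.3 kcal/mol apart, which counts as about the same. Path 2 and path 1 lie too close to name a winner. Across the two double bonds, going from path 3 to path 2 lowers the barrier in electronic energy above the separated molecules at ωB97M-V/def2-TZVP//B3LYP-D3(BJ)/def2-SVP in the gas phase by 1.4 kcal/mol, from 8.3 kcal/mol to 6.9 kcal/mol. A second comparison across them: going from path 4 to path 2 lowers the barrier in electronic energy above the separated molecules at ωB97M-V/def2-TZVP//B3LYP-D3(BJ)/def2-SVP in the gas phase by 1.2 kcal/mol, from 8.1 kcal/mol to 6.9 kcal/mol. The barrier in electronic energy above the separated molecules at ωB97M-V/def2-TZVP//B3LYP-D3(BJ)/def2-SVP in the gas phase on path 1, 7.2 kcal/mol, is lower than that on path 3, 8.3 kcal/mol. The barrier in electronic energy above the separated molecules at ωB97M-V/def2-TZVP//B3LYP-D3(BJ)/def2-SVP in the gas phase on path 4, 8.1 kcal/mol, and that on path 1, 7.2 kcal/mol, are about the same.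

How do the products stand? In rising order of the reaction energy in electronic energy between the separate, relaxed molecules of the two sides at ωB97M-V/def2-TZVP//B3LYP-D3(BJ)/def2-SVP in the gas phase: path 2, -44.8 kcal/mol; path 3, -43.7 kcal/mol, and path 4, -43.6 kcal/mol, about the same; path 1, -42.1 kcal/mol. Does the reaction energy go along with the barrier here? Among the four paths, in two of the three pairs that differ in both, the lower barrier in electronic energy above the separated molecules at ωB97M-V/def2-TZVP//B3LYP-D3(BJ)/def2-SVP in the gas phase goes with the lower reaction energy between the separate, relaxed molecules of the two sides, in the other one with the higher: the two do not go one way together.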